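I start with the drawing: `CC[N+:7](=[CH2:1])[O-:2].C[C:3]#[C:8]CC#N>>CC[N:7]1[CH2:1][C:3](C)=[C:8](CC#N)[O:2]1`. C1 is a bare methylene end bonded to N7. N7 carries the ethyl group and the formal positive charge. O2 sits on N7 with the formal negative charge. On the other partner, C3 carries a methyl group. C8 carries a methylene that leads on to the cyano group, so that group stands one carbon away from C8. Two bonds form: C1-C3 and O2-C8. C1-N7 drops to a single bond. C3-C8 drops to a double bond. That closes a ring of five atoms: N7, C1, C3, C8 and O2.

The step drawn here, read from left to right, is a 1,3-dipolar cycloaddition of a nitrone to an alkyne.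

How hard should it be? The forecaster reasoned that one saturated carbon insulated the cyano group from the triple bond. The forecaster judged the alkyne a poor partner, with no low-lying empty orbital and both ends substituted. The dipole would also have to distort toward a bent shape. The forecaster expected a sluggish step.

How far down should it end? The forecaster reasoned that two pi bonds would be traded for two new sigma bonds. It thought the alkyne pi bond weak beside the sigma bonds gained. The forecaster concluded that the step would release a great deal of energy. It thought the weakened nitrogen-oxygen environment of the product would limit that release.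

I fix my terms now: here the level is ωB97M-V/def2-TZVP//B3LYP-D3(BJ)/def2-SVP in the gas phase, energies are told in electronic energy and a barrier is measured from the separated molecules, save where something else is named. The calculation gives a barrier of 12.7 kcal/mol at ωB97M-V/def2-TZVP//B3LYP-D3(BJ)/def2-SVP in the gas phase, in electronic energy, above the separated molecules. The blind forecast of 22.0 kcal/mol for the barrier in electronic energy above the separated molecules at ωB97M-V/def2-TZVP//B3LYP-D3(BJ)/def2-SVP in the gas phase turned out 9.3 kcal/mol too high.

I commit to that value and go through the other kinds of energy in turn. Zero-point energy is the next term, and with it I get a barrier of 14.2 kcal/mol at ωB97M-V/def2-TZVP//B3LYP-D3(BJ)/def2-SVP in the gas phase, in electronic energy with zero-point energy, above the separated molecules. Enthalpy brings a barrier of 13.5 kcal/mol at ωB97M-V/def2-TZVP//B3LYP-D3(BJ)/def2-SVP in the gas phase, in enthalpy, above the separated molecules. Free energy comes next, with a barrier of 28.6 kcal/mol at ωB97M-V/def2-TZVP//B3LYP-D3(BJ)/def2-SVP in the gas phase, in free energy (harmonic, 1 atm), above the separated molecules.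

Grimme's treatment of low modes gives each vibration an entropy between that of a harmonic oscillator and that of a free rotor, closer to the rotor the softer the vibration, while zero-point energy and enthalpy stay harmonic. With that treatment I find a barrier of 28.3 kcal/mol at ωB97M-V/def2-TZVP//B3LYP-D3(BJ)/def2-SVP in the gas phase, in free energy (low modes after Grimme, 1 atm), above the separated molecules.

The standard state is the last thing to vary. The harmonic treatment now gives a barrier of 26.7 kcal/mol at ωB97M-V/def2-TZVP//B3LYP-D3(BJ)/def2-SVP in the gas phase, in free energy (harmonic, 1 M), above the separated molecules. The treatment after Grimme gives a barrier of 26.4 kcal/mol at ωB97M-V/def2-TZVP//B3LYP-D3(BJ)/def2-SVP in the gas phase, in free energy (low modes after Grimme, 1 M), above the separated molecules.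

Now I keep the geometries and vary the level. Side by side, the barrier in electronic energy above the separated molecules in the gas phase, always with the saddle point and the minima on both sides as optimised at B3LYP-D3(BJ)/def2-SVP, comes to 7.5 kcal/mol at B3LYP-D3(BJ)/def2-SVP, 12.5 kcal/mol at B3LYP-D3(BJ)/def2-TZVP, 13.2 kcal/mol at ωB97X-D/6-311+G(d,p), 14.9 kcal/mol at ωB97X-D/def2-TZVP and 12.7 kcal/mol at ωB97M-V/def2-TZVP. I take each step away from the geometry's own level separately. For the first, going from B3LYP-D3(BJ)/def2-SVP to B3LYP-D3(BJ)/def2-TZVP//B3LYP-D3(BJ)/def2-SVP, in electronic energy in the gas phase, raises the barrier, counted from the separated molecules, by 5.0 kcal/mol. For the second, going from B3LYP-D3(BJ)/def2-SVP to ωB97X-D/6-311+G(d,p)//B3LYP-D3(BJ)/def2-SVP, in electronic energy in the gas phase, raises the barrier, counted from the separated molecules, by 5.7 kcal/mol. For the third, going from B3LYP-D3(BJ)/def2-SVP to ωB97X-D/def2-TZVP//B3LYP-D3(BJ)/def2-SVP, in electronic energy in the gas phase, raises the barrier, counted from the separated molecules, by 7.4 kcal/mol.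

That leaves where the step leads. I start with a -40.7 kcal/mol reaction energy at B3LYP-D3(BJ)/def2-SVP in the gas phase, in electronic energy, between the minima at the two ends of the path. The calculation then has a -43.7 kcal/mol reaction energy at ωB97M-V/def2-TZVP//B3LYP-D3(BJ)/def2-SVP in the gas phase, in electronic energy, between the minima at the two ends of the path. I also note a -51.4 kcal/mol reaction energy at ωB97M-V/def2-TZVP//B3LYP-D3(BJ)/def2-SVP in the gas phase, in electronic energy, between the separate, relaxed molecules of the two sides. The blind forecast of -40.0 kcal/mol for the reaction energy in electronic energy between the separate, relaxed molecules of the two sides at ωB97M-V/def2-TZVP//B3LYP-D3(BJ)/def2-SVP in the gas phase turned out 11.4 kcal/mol too high.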